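`C[N:3]1[C:8](=O)C[CH:4]=[C:1]1N`

C8-C4 has to be made and N3-C8 has to be broken in this reaction: `C[N:3]1[C:8](=O)C[CH:4]=[C:1]1N>>C/[N:3]=[C:1](\N)[CH:4]1C[C:8]1=O`. A class means here the same pattern of bonds that form, break or change their order, between the same elements; its members are steps of two public data sets, computed anew.

What are you looking at on the left? A five-membered ring, and you can walk round it in order: N3, C8, a methylene carbon, C4, C1, and back to N3. N3 carries a methyl group and is bonded to both C8 and C1. C8 carries a doubly bonded oxygen. C4 carries one hydrogen and is joined to C1 by the ring's double bond. C1 carries an amino group, so it is bonded to two nitrogens, N3 and the amino nitrogen.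

Which atoms take part? Four of them: N3, C8, C4 and C1. The methylene carbon stands between C8 and C4, and it keeps both of those bonds and its two hydrogens. The amino group and the methyl group also stay where they are. Is anything lost or gained? Nothing: both sides hold the same atoms.

So what has to change? The new bond C8-C4 forms, N3-C8 breaks, N3-C1 rises to a double bond, and C1-C4 drops to a single bond. At the saddle point the reacting atoms form a ring of four atoms.

What is new on the right? A three-membered ring of C4, C8 and the methylene carbon, a cyclopropanone with its oxygen on C8. C4 keeps its hydrogen and now bears, outside that ring, C1. C1 now carries the amino group and a double bond to N3, and N3 has the methyl group as its other partner.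

Geometries from B3LYP-D3(BJ)/def2-SVP; on them electronic energies in the gas phase, barriers from the minimum at the reactant end of the path. 65.2 kcal/mol at B3LYP/def2-SVP, 65.7 kcal/mol at B3LYP-D3(BJ)/def2-SVP: this step's barrier moves by +0.5 kcal/mol between the two. The class's own record, 196 steps computed alike: a median move of -0.1 kcal/mol, eight of ten from -1.3 kcal/mol to +0.7 kcal/mol: this step lies inside that span. Between B3LYP/def2-SVP and B3LYP-D3(BJ)/def2-SVP the class's median move is small, -0.1 kcal/mol: on a next step of this class computed alike it is the allowance that counts: 1.2 kcal/mol around the barrier at B3LYP/def2-SVP with the median added, as in eight of ten or more of these steps. On this step itself 65.2 kcal/mol with the median added gives 65.1 kcal/mol, 0.6 kcal/mol from the 65.7 kcal/mol at B3LYP-D3(BJ)/def2-SVP: within that allowance; without the median added the miss is 0.5 kcal/mol; this step is itself among the 196 steps counted.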